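Structures first, as drawn: `C[N:1]1[C:4](=O)[CH2:8][C@:3]1(C)c1ccco1>>C[N:1]=[C:4]=O.C[C:3](c1ccco1)=[CH2:8]`. The ring holds four atoms: N1, C4, C8 and C3. N1 carries a methyl group and sits between C3 and C4. C4 is the carbonyl carbon, double-bonded to its oxygen. C8 is a plain methylene, bonded to C4 on one side and C3 on the other. C3 has no hydrogen: its four bonds go to N1, C8, a methyl group and a furan ring, which is joined through the carbon next to the furan oxygen. C3 is also a stereocentre as drawn.

To reach the right-hand side, C8-C4 and C3-N1 must break. That leaves N1 joined to C4, and C8 joined to C3. In the drawing, N1-C4 rises to a double bond and C8-C3 rises to a double bond. One fragment is `CN=C=O`, with the nitrogen still carrying its methyl group. The other is `[CH2:8]=[C:3](C)c1ccco1`, with the furan ring and the methyl group still on C3. The furan ring is drawn alike on both sides.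

As drawn, from left to right, this step is a [2+2] cycloreversion of a beta-lactam to an alkene and an isocyanate.

The saddle point and the minima on both sides were optimised at B3LYP-D3(BJ)/def2-SVP, and each other level is a single point on those geometries. What I want pinned down: how high is the barrier at that level? What does each other level do to it? And how do the two sides of the reaction stand against each other from level to level?

Convention for these notes: the setting, unless another is named: electronic energy, B3LYP-D3(BJ)/def2-SVP, the gas phase, with a barrier measured from the reactant at its lowest located minimum.

Shifts before barriers. Start with the dispersion term alone: at B3LYP-D3(BJ)/def2-SVP, in electronic energy, the D3(BJ) dispersion term moves the barrier, counted from the reactant at its lowest located minimum, by 0.0 kcal/mol: the two values count as about the same. Next, a second functional on the same basis set: going from B3LYP-D3(BJ)/def2-SVP to PBE0-D3(BJ)/def2-SVP//B3LYP-D3(BJ)/def2-SVP, in electronic energy in the gas phase, raises the barrier, counted from the reactant at its lowest located minimum, by 6.5 kcal/mol. Same functional, other basis set: going from B3LYP-D3(BJ)/def2-SVP to PBE0-D3(BJ)/def2-TZVP//B3LYP-D3(BJ)/def2-SVP, in electronic energy in the gas phase, raises the barrier, counted from the reactant at its lowest located minimum, by 2.4 kcal/mol. Then a third functional, on the first basis set again: going from B3LYP-D3(BJ)/def2-SVP to ωB97X-D/def2-SVP//B3LYP-D3(BJ)/def2-SVP, in electronic energy in the gas phase, raises the barrier, counted from the reactant at its lowest located minimum, by 11.5 kcal/mol.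

Now the barriers themselves, in the same order of levels. How high does the saddle point stand? On the geometries optimised at B3LYP-D3(BJ)/def2-SVP, the saddle point's and those of the minima on both sides, the barrier in electronic energy above the reactant at its lowest located minimum in the gas phase comes to 40.2 kcal/mol at B3LYP-D3(BJ)/def2-SVP, 40.2 kcal/mol at B3LYP/def2-SVP, 46.7 kcal/mol at PBE0-D3(BJ)/def2-SVP, 42.6 kcal/mol at PBE0-D3(BJ)/def2-TZVP and 51.7 kcal/mol at ωB97X-D/def2-SVP.

Now the reaction energies, same order: how do the two separated products stand against the reactant? The geometry's own level delivers a reaction energy that comes to 15.4 kcal/mol in electronic energy between the separate, relaxed molecules of the two sides at B3LYP-D3(BJ)/def2-SVP in the gas phase. Its dispersion-free counterpart delivers a reaction energy that comes to 8.7 kcal/mol in electronic energy between the separate, relaxed molecules of the two sides at B3LYP/def2-SVP//B3LYP-D3(BJ)/def2-SVP in the gas phase. For the second functional there is a reaction energy that comes to 24.1 kcal/mol in electronic energy between the separate, relaxed molecules of the two sides at PBE0-D3(BJ)/def2-SVP//B3LYP-D3(BJ)/def2-SVP in the gas phase, and on the other basis set a reaction energy that comes to 18.6 kcal/mol in electronic energy between the separate, relaxed molecules of the two sides at PBE0-D3(BJ)/def2-TZVP//B3LYP-D3(BJ)/def2-SVP in the gas phase. The third functional comes with a reaction energy that comes to 22.6 kcal/mol in electronic energy between the separate, relaxed molecules of the two sides at ωB97X-D/def2-SVP//B3LYP-D3(BJ)/def2-SVP in the gas phase.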